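`C[C@:8]1([CH:5]=O)[CH:6]=[CH:3][CH:4]=[C:2]1c1ccc(C(F)(F)F)cc1>>C[C:8]1=[C:2](c2ccc(C(F)(F)F)cc2)[CH:4]=[CH:3][C@@H:6]1[CH:5]=O`

`C[C@@:8]1([CH:5]=O)[CH:6]=[CH:3][CH:4]=[C:2]1Cl>>C[C:8]1=[C:2](Cl)[CH:4]=[CH:3][C@H:6]1[CH:5]=O`

Read from left to right, both reactions drawn here are of one class: each is a [1,5]-sigmatropic shift of an acyl group around a cyclopentadiene ring.

The single change in constitution between the two structures is the group on C2: the 4-(trifluoromethyl)phenyl member carries a benzene ring there with a trifluoromethyl group at its para position, and the chloro member carries a chlorine atom. Everything else in the two reactants is drawn alike, apart from a mirrored arrangement at C8, which does not affect the barriers. Each is a five-membered carbon ring made of C8, C6, C3, C4 and C2, with double bonds at C6-C3 and C4-C2. C8 is the ring atom with no double bond: it holds a methyl group and a formyl group, whose carbon is C5. C6, C3 and C4 each carry one hydrogen.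

In both members, C5-C6 forms and C5-C8 breaks, which passes the formyl group to the neighbouring ring atom. The ring bonds change with it: C8-C2 rises to a double bond, C3-C4 rises to a double bond, C6-C3 drops to a single bond and C4-C2 drops to a single bond.

The group that differs sits next to a reacting atom: C2 is directly bonded to C8, the atom that gives up the formyl group, and lies two bonds from C6, the atom that receives it.

The products are cyclopentadienes again. C6 is now the saturated ring carbon and holds one hydrogen and the formyl group, C8 holds the methyl group, and C2 holds the group that differs between the members.

Two barriers that lie 1.0 kcal/mol or less apart count as too close to call; one set of geometries, from the gas phase, serves both media; the kind of energy and the level stay the same throughout: electronic energy, at B3LYP-D3(BJ)/def2-SVP; either member's barrier starts from the reactant at its lowest located minimum.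

In the gas phase, the 4-(trifluoromethyl)phenyl member has a barrier of 16.1 kcal/mol and the chloro member one of 14.0 kcal/mol; between the two lies a gap of 2.1 kcal/mol, the chloro member being the lower.

In a conductor-like polarizable continuum model of acetonitrile the calculation gives 16.2 kcal/mol for the 4-(trifluoromethyl)phenyl member and 14.3 kcal/mol for the chloro member, a gap of 1.9 kcal/mol with the chloro member as the lower.

The barriers move by +0.1 kcal/mol for the 4-(trifluoromethyl)phenyl member and by +0.3 kcal/mol for the chloro member between the gas phase and the conductor-like model of acetonitrile; the gap between the two, counted as the chloro member's barrier less the 4-(trifluoromethyl)phenyl member's, changes from -2.1 kcal/mol to -1.9 kcal/mol, by 0.2 kcal/mol.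

Taking the counted pairs of the class together, 119 pairs of 98 reactions, the median size of a barrier's move is 0.4 kcal/mol, that of a gap's move 0.3 kcal/mol; 0.7 kcal/mol or less is the move of eight gaps in ten; 33 of the pairs have a gap that is called in the gas phase: in the conductor-like model of acetonitrile the order is kept in 28 of these, turned round in none and too close to call in 5; the class's count takes in this pair too.

Should a further pair of this class come up, the gap in the conductor-like model of acetonitrile is usually found within 0.7 kcal/mol of the gap in the gas phase; the barriers themselves move somewhat further: 0.4 kcal/mol in the median against 0.3 kcal/mol, less than twice as far; these numbers leave aside how near the continuum model comes to the truth.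

Worked on this pair: a move of 0.2 kcal/mol, within the allowance of 0.7 kcal/mol; the pair's order holds: the chloro member has the lower barrier in the gas phase and in the conductor-like model of acetonitrile.

How often such an estimate holds was counted on some computed cases of the class; for further cases it may hold less often.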